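`C[N:8]([C:9](C(F)F)=[O:7])[Si:5](C)(C)C>>C/[N:8]=[C:9](\C(F)F)[O:7][Si:5](C)(C)C`

`C[N:8]([C:9](c1cccnc1)=[O:7])[Si:5](C)(C)C>>C/[N:8]=[C:9](\c1cccnc1)[O:7][Si:5](C)(C)C`

Each of the two reactions drawn here, read from left to right, is a 1,3-shift of a silyl group from nitrogen to oxygen.

The single change between the two structures is the group on C9. The difluoromethyl member has a difluoromethyl group there, a carbon carrying two fluorines and one hydrogen. The 3-pyridyl member has a 3-pyridyl group there, a six-membered ring with one ring nitrogen, and one ring carbon stands between that nitrogen and the ring carbon bonded to C9. Each starting molecule is an amide: C9 carries a double bond to O7 and a single bond to N8, and N8 bears a methyl group and a trimethylsilyl group, attached through Si5. In both reactions the Si5-N8 bond breaks and the Si5-O7 bond forms. The N8-C9 bond rises to a double bond, and the C9-O7 bond drops to a single bond. C9 keeps its three neighbours, and the varied group is bonded directly to it, which places that group one atom away from both N8 and O7. Each product is a silyl imidate: N8 keeps its methyl group, O7 carries the trimethylsilyl group, and C9 bears the group of its member.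

The zero of both barriers is the reactant at its lowest located minimum; the geometries come from B3LYP-D3(BJ)/def2-SVP for both levels; a gap is called only where it is larger than 1.0 kcal/mol; electronic energy and the gas phase apply to every barrier here. The difluoromethyl member's barrier stands at 20.5 kcal/mol and the 3-pyridyl member's at 16.8 kcal/mol at B3LYP-D3(BJ)/def2-SVP; the gap is 3.7 kcal/mol, and the lower barrier is the 3-pyridyl member's. At ωB97M-V/def2-TZVP the barrier is 18.6 kcal/mol for the difluoromethyl member and 15.0 kcal/mol for the 3-pyridyl member; the 3-pyridyl member's is the lower by 3.6 kcal/mol. With the change of level the difluoromethyl member's barrier moves by -1.9 kcal/mol and the 3-pyridyl member's by -1.8 kcal/mol; with its sign, as the 3-pyridyl member's barrier less the difluoromethyl member's, the gap reads -3.7 kcal/mol and then -3.6 kcal/mol: a move of 0.1 kcal/mol. Over 244 counted pairs, made of 171 reactions of this class, a single barrier moves by a median of 2.1 kcal/mol, the gap of a pair by a median of 0.4 kcal/mol, signs left aside; eight of ten gaps stay within 0.8 kcal/mol; where the gap is called at B3LYP-D3(BJ)/def2-SVP, in 162 pairs, the order holds at ωB97M-V/def2-TZVP in 134, turns in none and is too close to call in 28; this pair is among those counted. For a further pair of this class, take the gap at B3LYP-D3(BJ)/def2-SVP as the estimate of the gap at ωB97M-V/def2-TZVP, usually to within 0.8 kcal/mol; a barrier by itself moves by 2.1 kcal/mol in the median, at least twice as far as a gap (0.4 kcal/mol); these numbers leave aside how near either level comes to the truth. With 0.1 kcal/mol, the move of this pair's gap lies within the allowance of 0.8 kcal/mol; the pair's order holds: the 3-pyridyl member has the lower barrier at B3LYP-D3(BJ)/def2-SVP and at ωB97M-V/def2-TZVP.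

How often such an estimate holds was counted on some computed cases of the class; for further cases it may hold less often.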